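Bonds to make and break, labels as in `c1cc([C:2]([CH:4]=[C:1]=[O:6])=[O:9])co1.C[CH:5]=[O:7]>>C[C@@H:5]1[O:9][C:2](c2ccoc2)=[CH:4][C:1](=[O:6])[O:7]1`: O9-C5 and C1-O7 are new, and no bond between two atoms is lost.

The step drawn here, read from left to right, is a [4+2] cycloaddition of an alpha-oxoketene with a carbonyl compound to a 1,3-dioxin-4-one.

Two molecules stand on the left. The ketene partner is `[O:6]=[C:1]=[CH:4][C:2](=[O:9])c1ccoc1`, with C1 as its ketene carbon and the ketone carbonyl of C2 and O9 attached at C4. The other is acetaldehyde, `C[CH:5]=[O:7]`, whose carbonyl is made up of C5 and O7. One molecule stands on the right, `C[C@H:5]1[O:7][C:1](=[O:6])[CH:4]=[C:2](c2ccoc2)[O:9]1`, and it has a six-membered ring. That ring takes four atoms from the ketene partner, C1, C4, C2 and O9, and two from acetaldehyde, C5 and O7.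

C5-O7 drops to a single bond, and O9-C2 drops to a single bond too. C4-C1 also drops to a single bond, while C2-C4 rises to a double bond, the one carbon-carbon double bond of the new ring. C1 ends as an ester carbonyl carbon, with O7 as its ester oxygen. C5 ends as an acetal carbon, holding O7 and O9. C5 also carries a methyl group and a hydrogen, and it is a stereocentre, drawn as one enantiomer. The furan ring sits on C2.

Energies, geometries and harmonic frequencies alike come from B3LYP-D3(BJ)/def2-SVP, gas phase; the two reaction energies told here are taken between the separate, relaxed molecules of the two sides, as the product side's energy less the reactant side's; in this class two molecules become one; free energies are for ideal gases at 298.15 K, each species at 1 atm. For this step the calculation gives a reaction energy of -35.0 kcal/mol in electronic energy and of -15.2 kcal/mol in free energy: its correction is +19.8 kcal/mol. +15.7 kcal/mol is the entropy term by itself: two freely moving molecules have become one, which trades translation and rotation for vibration; beside the entropy term stands +4.1 kcal/mol of zero-point energy and thermal enthalpy. For the 22,021 computed steps of whatever class in which two molecules become one, the largest with 28 non-hydrogen atoms, +18.1 kcal/mol is the median correction, and from +16.1 kcal/mol to +19.7 kcal/mol lie four in five; a step of an unknown class can go by this: add 18.1 kcal/mol to its electronic reaction energy, give or take 2.0 kcal/mol. That count is mostly of cycloadditions, though, and a whole class of any kind can lie outside its margin, often at about 15 kcal/mol. Within the class, over 473 counted steps, the correction has its median at +19.7 kcal/mol; +18.8 kcal/mol to +20.5 kcal/mol holds four of five; this step lies inside that range. Knowing the class sharpens the estimate: add 19.7 kcal/mol to the electronic reaction energy of a further step to reach the one in free energy, margin 0.9 kcal/mol (how far that range reaches from its median); the two margins come from how far the corrections scatter; the error of the level itself is in neither. On this step the coarser rule gives -16.9 kcal/mol against -15.2 kcal/mol computed: 1.7 kcal/mol apart, inside the coarser rule's margin of 2.0 kcal/mol. With the class known, -35.0 kcal/mol plus 19.7 kcal/mol comes to -15.3 kcal/mol, which leaves 0.1 kcal/mol to the computed -15.2 kcal/mol, inside the class's margin of 0.9 kcal/mol; on this step the class's rule is the closer of the two.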